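Let us begin with a ring of six atoms, the one that the reacting atoms form at the saddle point of this reaction: `CN(N)[C:4](O)=[O:7].C[CH2:8][CH2:2][OH:9]>>[O:9]=[CH2:2].CN(N)[C:4](O)([OH:7])[CH2:8]C`. We walk round it on the board: C2, O9, H9, O7, C4, C8, and back to C2.

On one side of the board stands `CN(N)[C:4](=[O:7])O`, where C4 carries a hydroxyl group, the doubly bonded O7 and a nitrogen bearing a methyl group and an amino group. On the other side stands `C[CH2:8][CH2:2][OH:9]`, a chain of three carbons. O9 sits at one end with its hydrogen H9, C2 is bonded to O9, and C8 is the next carbon along.

Now we read off the changes. Two bonds form and two break. O9-H9 breaks and H9-O7 forms, and C2-C8 breaks and C8-C4 forms. C2-O9 rises to a double bond, and C4-O7 drops to a single bond. What comes off the board is `C=O` and `C[CH2:8][C:4](O)([OH:7])N(C)N`. In the second of these, C4 holds two hydroxyl groups, the nitrogen and an ethyl group whose methylene carbon is C8.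

The saddle point and the minima on both sides are optimised at B3LYP-D3(BJ)/def2-SVP, and every other level here is a single point on those geometries. That leaves two open questions. How high does this saddle point lie, level by level? And how many kilocalories separate each level from the one that supplied the geometries?

For the energies, the level is B3LYP-D3(BJ)/def2-SVP in the gas phase and the energies are given in electronic energy, unless something else is named; a barrier is counted from the separated molecules. We start where the geometries were found, with a barrier of 77.0 kcal/mol in electronic energy above the separated molecules at B3LYP-D3(BJ)/def2-SVP in the gas phase. Next on the board goes a barrier of 86.6 kcal/mol in electronic energy above the separated molecules at B3LYP/def2-SVP//B3LYP-D3(BJ)/def2-SVP in the gas phase. For the remaining two levels, both functional and basis set are new. The first of them brings a barrier of 86.7 kcal/mol in electronic energy above the separated molecules at M06-2X/def2-TZVP//B3LYP-D3(BJ)/def2-SVP in the gas phase. The second brings a barrier of 87.3 kcal/mol in electronic energy above the separated molecules at ωB97M-V/def2-TZVP//B3LYP-D3(BJ)/def2-SVP in the gas phase.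

Now the two ends of the step, with the molecules apart on each side, taken in the same order of levels. We begin with a 26.8 kcal/mol reaction energy in electronic energy between the separate, relaxed molecules of the two sides at B3LYP-D3(BJ)/def2-SVP in the gas phase. Beside it we write a 29.7 kcal/mol reaction energy in electronic energy between the separate, relaxed molecules of the two sides at B3LYP/def2-SVP//B3LYP-D3(BJ)/def2-SVP in the gas phase. Then comes a 25.9 kcal/mol reaction energy in electronic energy between the separate, relaxed molecules of the two sides at M06-2X/def2-TZVP//B3LYP-D3(BJ)/def2-SVP in the gas phase. The column closes with a 24.9 kcal/mol reaction energy in electronic energy between the separate, relaxed molecules of the two sides at ωB97M-V/def2-TZVP//B3LYP-D3(BJ)/def2-SVP in the gas phase.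

We return to the barriers and take each level against the one that supplied the geometries. For the first entry on the board, going from B3LYP-D3(BJ)/def2-SVP to B3LYP/def2-SVP//B3LYP-D3(BJ)/def2-SVP, in electronic energy in the gas phase, raises the barrier, counted from the separated molecules, by 9.6 kcal/mol. For the next, going from B3LYP-D3(BJ)/def2-SVP to M06-2X/def2-TZVP//B3LYP-D3(BJ)/def2-SVP, in electronic energy in the gas phase, raises the barrier, counted from the separated molecules, by 9.7 kcal/mol. And for the remaining entry, going from B3LYP-D3(BJ)/def2-SVP to ωB97M-V/def2-TZVP//B3LYP-D3(BJ)/def2-SVP, in electronic energy in the gas phase, raises the barrier, counted from the separated molecules, by 10.3 kcal/mol.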